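A: In `CCC(=O)C[CH2:2][C:7](C)(C)[S@@:8](C)=[O:9]>>CCC(=O)C[CH:2]=[C:7](C)C.C[S:8][OH:9]` H2-O9 forms, H2-C2 breaks and C7-S8 breaks, while C2-C7 rises to a double bond and S8-O9 drops to a single bond. O9 takes H2 from C2, and S8 leaves C7 with O9 still attached.

B: That is the propanoyl member. What is the other one?

A: `C[S@@:8](=[O:9])[C:7](C)(C)[CH2:2]CC(F)(F)F`, the trifluoromethyl member. The methyl on S8, the two methyls on C7 and the chain through C2 stay as they were; the propanoyl group gives way to the trifluoromethyl group.

B: Where does that group sit relative to the reacting atoms?

A: Off them. It stands on the methylene carbon bonded to C2, so it is on no atom that gains or loses a bond, but on a neighbour of one.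

B: Two questions, then. How high is the barrier in each member, and does the transition state look any different at H2-C2, H2-O9 and C7-S8?

A: Energies come in here. The setting, unless another is named: electronic energy, ωB97M-V/def2-TZVP//B3LYP-D3(BJ)/def2-SVP, the gas phase, with a barrier measured from the reactant at its lowest located minimum. In the calculation, from the trifluoromethyl member to the propanoyl member the barrier in electronic energy above the reactant at its lowest located minimum at ωB97M-V/def2-TZVP//B3LYP-D3(BJ)/def2-SVP in the gas phase goes up by 1.5 kcal/mol, from 33.9 kcal/mol to 35.4 kcal/mol.

B: Now the transition states. Bond orders are Wiberg bond orders in the IAO basis, at B3LYP-D3(BJ)/def2-SVP. The methylene carrying the group is bonded to C2, and C2 holds H2. How far has H2-C2 come in each member, set against H2-O9?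

A: For the two hydrogen-transfer bonds, H2-C2 and H2-O9 are about equally far along at the transition state of the trifluoromethyl member, and at the transition state of the propanoyl member, H2-C2 and H2-O9 are about equally far along.

B: Where does the saddle point stand between the reactant and the products?

A: The transition state is central in both members.

B: That leaves C7-S8, on the sulfur side. How far has it come in each member, and how evenly do the bonds change?

A: Set side by side, the two members are about the same in the mean share of their change in bond order that the three forming and breaking bonds have made, the share of its change in bond order that H2-O9 has made, the share of its change in bond order that H2-C2 has made, the share of its change in bond order that C7-S8 has made and the synchronicity, all at the transition state.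

B: Where does the step end? Each member gives its alkene and `CSO`.

A: At the end of the step, the reaction energy in electronic energy between the separate, relaxed molecules of the two sides at ωB97M-V/def2-TZVP//B3LYP-D3(BJ)/def2-SVP in the gas phase for the trifluoromethyl member, 16.9 kcal/mol, and that for the propanoyl member, 17.9 kcal/mol, are about the same.

B: And the barriers at the level used for the geometries?

A: There, the barrier in electronic energy above the reactant at its lowest located minimum at B3LYP-D3(BJ)/def2-SVP in the gas phase for the propanoyl member, 23.7 kcal/mol, is higher than that for the trifluoromethyl member, 21.8 kcal/mol.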